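`c1ccc([C:9]#[N+:5][CH2-:8])cc1.C/[CH:3]=[CH:6]\CC#N>>C[C@@H:3]1[CH2:8][N:5]=[C:9](c2ccccc2)[C@@H:6]1CC#N`

`c1ccc([C:9]#[N+:5][CH2-:8])cc1.C/[CH:3]=[CH:6]\OC(F)(F)F>>C[C@@H:3]1[CH2:8][N:5]=[C:9](c2ccccc2)[C@@H:6]1OC(F)(F)F`

Taken from left to right as drawn, each of the two reactions is a 1,3-dipolar cycloaddition of a nitrile ylide to an alkene.

Both reactions start from the same nitrile ylide, whose chain runs from the phenyl-bearing C9 through N5 to the methylene end C8, with a formal positive charge on N5 and a formal negative charge on C8. In both, the other molecule on the left-hand side is an alkene whose doubly bonded carbons are C3, which bears a methyl group, and C6, which bears the group that varies. Each right-hand side is one neutral molecule built on a five-membered ring with one nitrogen atom in it. Two bonds form in both reactions: C9-C6 and C8-C3, which join the ends of the ylide to the ends of the alkene. C6-C3 drops to a single bond. The carbon-nitrogen triple bond of the ylide is drawn as a carbon-nitrogen double bond on the right-hand side, and the formal charges are gone. The one group that is changed stands on C6: the cyanomethyl member carries a cyanomethyl group there, bonded through its methylene carbon, and the trifluoromethoxy member carries a trifluoromethoxy group, bonded through its oxygen. On the left-hand side this group sits on a carbon of the alkene double bond. On the right-hand side it sits on the ring carbon C6, which is bonded to C9 and C3. On both sides it stands directly on an atom whose bonds change.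

Neither the kind of energy nor the medium changes: each number is an electronic reaction energy in the gas phase; reaction energies are ranked with their signs, the more negative being the lower, and not ranked at 1.0 kcal/mol or less apart; either member's reaction energy is a difference between the separate, relaxed molecules of the two sides: right-hand side less left-hand side; the same structures, those optimised at B3LYP-D3(BJ)/def2-SVP, are used at both levels. The reaction energies at B3LYP-D3(BJ)/def2-SVP are -72.0 kcal/mol (the cyanomethyl member) and -70.7 kcal/mol (the trifluoromethoxy member): the cyanomethyl member is lower in reaction energy by 1.3 kcal/mol. At B3LYP-D3(BJ)/def2-TZVP, -66.1 kcal/mol is computed as the reaction energy of the cyanomethyl member, -64.1 kcal/mol as that of the trifluoromethoxy member; the two differ by 2.0 kcal/mol, with the cyanomethyl member the lower. The difference, the trifluoromethoxy member's reaction energy less the cyanomethyl member's, is what a formal exchange would cost or give: the trifluoromethoxy member's reaction forwards together with the cyanomethyl member's backwards. The step from B3LYP-D3(BJ)/def2-SVP to B3LYP-D3(BJ)/def2-TZVP changes the reaction energy of the cyanomethyl member by +5.9 kcal/mol and that of the trifluoromethoxy member by +6.6 kcal/mol; the difference was +1.3 kcal/mol and becomes +2.0 kcal/mol: a change of 0.7 kcal/mol. For 328 counted pairs from 315 reactions of the class, 0.5 kcal/mol is the median size of a difference's change, 5.0 kcal/mol that of a reaction energy's shift; in eight pairs out of ten the change is 1.1 kcal/mol or less; a lower member is named at B3LYP-D3(BJ)/def2-SVP in 225 pairs; at B3LYP-D3(BJ)/def2-TZVP that member stays lower in 195, gives way in none, and the call is too close in 30; this pair is one of the pairs counted for the class. On a further pair from this class, take the difference as it stands at B3LYP-D3(BJ)/def2-SVP and use that value at B3LYP-D3(BJ)/def2-TZVP: eight pairs out of ten stay within 1.1 kcal/mol; in 195 of the 225 ranked pairs the lower member stays the same; one reaction energy alone shifts by 5.0 kcal/mol in the median, at least double the 0.5 kcal/mol of a difference; agreement between the two settings is counted; the accuracy of either level is a separate matter. This pair's own difference changes by 0.7 kcal/mol between the two settings, within the rule's 1.1 kcal/mol; the ranking is the same both times: the cyanomethyl member lies lower at B3LYP-D3(BJ)/def2-SVP and at B3LYP-D3(BJ)/def2-TZVP.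

How often such an estimate holds was counted on some computed cases of the class; for further cases it may hold less often.

B3LYP-D3(BJ)/def2-TZVP puts the reaction energies too high: on the same geometries ωB97M-V/def2-TZVP gives -77.9 kcal/mol for the cyanomethyl member and -76.4 kcal/mol for the trifluoromethoxy member.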